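`CC(=O)O/[CH:5]=[CH:8]/[CH:3]=[CH2:9].C=C[CH:7]=[O:6]>>C=C[C@H:7]1[CH2:9][CH:3]=[CH:8][C@@H:5](OC(C)=O)[O:6]1`

`C/[CH:5]=[CH:8]/[CH:3]=[CH2:9].C=C[CH:7]=[O:6]>>C=C[C@@H:7]1[CH2:9][CH:3]=[CH:8][C@H:5](C)[O:6]1`

Read from left to right, both reactions drawn here are of one class: each is a hetero-Diels-Alder reaction of a diene with a heterodienophile.

One group is all that changes between the two structures: C5 of the diene bears an acetoxy group in the acetoxy member and a methyl group in the methyl member. The diene of the acetoxy member, `[CH2:9]=[CH:3]/[CH:8]=[CH:5]/OC(C)=O`, is an ester of acetic acid whose single-bonded oxygen is attached to the end of a four-carbon diene. That of the methyl member, `[CH2:9]=[CH:3]/[CH:8]=[CH:5]/C`, has the same four-carbon diene with a methyl group at that end. In each, the chain runs C5, C8, C3, C9, and C9 is a terminal methylene. The partner in both reactions is `C=C[CH:7]=[O:6]`, an unsaturated aldehyde: O6 and C7 make up its carbonyl group, and its vinyl group stays as drawn. Two bonds form, C9-C7 and C5-O6, and no sigma bond breaks. C9-C3, C8-C5 and C7-O6 each drop to a single bond, and C3-C8 rises to a double bond. The changed group sits directly on C5, an atom that gains a bond. Each product is a dihydropyran, a ring of six atoms made up of O6, C7, C9, C3, C8 and C5. C7 carries the vinyl group, and C5 carries the acetoxy group in one product and the methyl group in the other.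

Every barrier below is an electronic energy at B3LYP-D3(BJ)/def2-SVP; no structure is optimised anew in the solvent model: the geometries are the gas-phase ones; a barrier means, for both members, the height above the separated molecules; which barrier is the lower is said only for gaps over 1.0 kcal/mol.

In the gas phase, the acetoxy member has a barrier of 18.3 kcal/mol and the methyl member one of 20.0 kcal/mol; the acetoxy member's is the lower by 1.7 kcal/mol.

In a conductor-like polarizable continuum model of toluene one finds a barrier of 19.3 kcal/mol for the acetoxy member and of 20.9 kcal/mol for the methyl member; the acetoxy member's is the lower by 1.6 kcal/mol.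

Set against the gas phase, the conductor-like model of toluene moves the acetoxy member's barrier by +1.0 kcal/mol and the methyl member's by +0.9 kcal/mol; with its sign, as the methyl member's barrier less the acetoxy member's, the gap reads +1.7 kcal/mol and then +1.6 kcal/mol: a move of 0.1 kcal/mol.

Among 507 counted pairs that 515 reactions of the class form, 0.5 kcal/mol is the median size of a barrier's move and 0.3 kcal/mol that of a gap's; eight of ten gaps move by 0.7 kcal/mol or less; counted over the 355 pairs whose gap is called in the gas phase: the same order in the conductor-like model of toluene in 337, the other order in none, too close to call in 18; this pair is among those counted.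

For a further pair of this class, take the gap in the gas phase as the estimate of the gap in the conductor-like model of toluene, usually to within 0.7 kcal/mol; against a gap's 0.3 kcal/mol, a barrier's own median move is 0.5 kcal/mol: more, but not twice as much; these numbers leave aside how near the continuum model comes to the truth.

The gap of this pair moves by 0.1 kcal/mol, which lies within the 0.7 kcal/mol of eight in ten; the acetoxy member has the lower barrier in the gas phase and in the conductor-like model of toluene alike: the order holds.

How often such an estimate holds was counted on some computed cases of the class; for further cases it may hold less often.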